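`[CH2:2]=[S+:6][O-:1].C/[CH:3]=[CH:5]\c1cc(F)cc(F)c1>>C[C@@H:3]1[O:1][S:6][CH2:2][C@@H:5]1c1cc(F)cc(F)c1`

`[CH2:2]=[S+:6][O-:1].C/[CH:3]=[CH:5]\CO>>C[C@@H:3]1[O:1][S:6][CH2:2][C@@H:5]1CO`

Each of the two reactions drawn here, read from left to right, is a 1,3-dipolar cycloaddition of a sulfine (a thiocarbonyl oxide) to an alkene.

Same in both: the sulfine, with its methylene end C2 doubly bonded to S6, and S6 singly bonded to O1. S6 carries the positive charge and O1 the negative one. Also the same: the alkene carbons C3 and C5, with a methyl group on C3 and the varied group drawn cis to it on C5. Two bonds form in each reaction: C2-C5 and O1-C3. C2-S6 drops to a single bond, and C5-C3 drops to a single bond.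

The one change is the group on C5. In the 3,5-difluorophenyl member it is a benzene ring joined directly to C5, with fluorine on both positions meta to that link. In the hydroxymethyl member it is a methylene carbon joined to C5 and bearing a hydroxyl group. In both members the group sits on a reacting atom: C5 gains a bond to C2. Its neighbour C3, with the methyl, gains the bond to O1.

Each product is a saturated five-membered ring running O1, S6, C2, C5, C3 and back to O1, with no formal charges. The methyl stays on C3 and the varied group on C5.

Which barrier is the lower is said only for gaps over 1.0 kcal/mol; the zero of both barriers is the separated molecules; the energies at both levels rest on the geometries optimised at B3LYP-D3(BJ)/def2-SVP; every barrier below is an electronic energy in the gas phase.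

At B3LYP-D3(BJ)/def2-SVP the calculation gives 8.4 kcal/mol for the 3,5-difluorophenyl member and 7.3 kcal/mol for the hydroxymethyl member: the hydroxymethyl member has the lower barrier, by 1.1 kcal/mol.

At ωB97M-V/def2-TZVP one finds a barrier of 19.3 kcal/mol for the 3,5-difluorophenyl member and of 16.8 kcal/mol for the hydroxymethyl member; the hydroxymethyl member's is the lower by 2.5 kcal/mol.

The barriers move by +10.9 kcal/mol for the 3,5-difluorophenyl member and by +9.5 kcal/mol for the hydroxymethyl member between B3LYP-D3(BJ)/def2-SVP and ωB97M-V/def2-TZVP; the gap between the two, counted as the hydroxymethyl member's barrier less the 3,5-difluorophenyl member's, changes from -1.1 kcal/mol to -2.5 kcal/mol, by 1.4 kcal/mol.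

Over 450 counted pairs, made of 356 reactions of this class, by size, the median move is 11.6 kcal/mol for a barrier and 0.7 kcal/mol for a gap, and eight gaps of ten move by 1.2 kcal/mol or less; the order that is called at B3LYP-D3(BJ)/def2-SVP, in 302 pairs, stands at ωB97M-V/def2-TZVP in 254, is turned round in none and is too close to call in 48; this pair is among those counted.

When a further pair of the class is taken up, the estimate of the gap at ωB97M-V/def2-TZVP is the gap at B3LYP-D3(BJ)/def2-SVP, to within 1.2 kcal/mol in eight cases of ten; a single barrier is another matter: its median move, 11.6 kcal/mol, is at least twice the gap's, 0.7 kcal/mol; what is counted is what the change of level does to a pair's gap, not the error of either level.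

This pair's gap moves by 1.4 kcal/mol, beyond the allowance of 1.2 kcal/mol; the hydroxymethyl member has the lower barrier at B3LYP-D3(BJ)/def2-SVP and at ωB97M-V/def2-TZVP alike: the order holds.

How often such an estimate holds was counted on some computed cases of the class; for further cases it may hold less often.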